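In `CO[C:3](=[CH2:6])[O:7][CH2:9][C:5]#[C:4]CC#N>>CO[C:3]([CH2:6][C:4](CC#N)=[C:5]=[CH2:9])=[O:7]`, C3 carries a methoxy group beside O7 and is double-bonded to the methylene end C6. O7 links C3 to the methylene carbon C9, and C9 stands on the alkyne C5-C4. The alkyne carbon C4 bears a cyanomethyl group. A new bond C6-C4 forms and O7-C9 breaks; C3-O7 rises to a double bond, C6-C3 drops to a single bond and C9-C5 gains double-bond character. The product carries an ester group at C3 and an allene running through C4, C5 and C9. As drawn, from left to right, this step is a propargyl Claisen-type [3,3]-sigmatropic rearrangement to an allene. The reacting atoms form a ring of six atoms at the transition state.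

The forecaster reasoned that trading the double bond at C3 for an ester carbonyl would take the step downhill. It expected the allene in place of the alkyne to give part of that back. The forecaster reasoned that the linear alkyne would have to bend to let C4 approach C6, which should add to the cost of the climb. The forecaster argued that the two oxygens on C3 should make C6 more nucleophilic and lower the barrier.

Here the level is ωB97M-V/def2-TZVP//B3LYP-D3(BJ)/def2-SVP in the gas phase, energies are told in electronic energy and a barrier is measured from the reactant at its lowest located minimum, save where something else is named. The calculation gives a 24.2 kcal/mol barrier in electronic energy above the reactant at its lowest located minimum at ωB97M-V/def2-TZVP//B3LYP-D3(BJ)/def2-SVP in the gas phase. The blind forecast of 29.0 kcal/mol for the barrier in electronic energy above the reactant at its lowest located minimum at ωB97M-V/def2-TZVP//B3LYP-D3(BJ)/def2-SVP in the gas phase turned out 4.8 kcal/mol too high.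

The path itself begins in a minimum of its own, and a barrier can be counted from that point too. The same saddle point also carries a 21.9 kcal/mol barrier in electronic energy above the minimum at the reactant end of the path at ωB97M-V/def2-TZVP//B3LYP-D3(BJ)/def2-SVP in the gas phase.

The level of theory is a further choice. With the saddle point and the minima on both sides kept as optimised at B3LYP-D3(BJ)/def2-SVP, the barrier in electronic energy above the reactant at its lowest located minimum in the gas phase comes to 19.5 kcal/mol at B3LYP-D3(BJ)/def2-SVP, 24.4 kcal/mol at M06-2X/6-311+G(d,p), 25.8 kcal/mol at M06-2X/def2-TZVP, 20.2 kcal/mol at PBE0-D3(BJ)/def2-TZVP and 24.2 kcal/mol at ωB97M-V/def2-TZVP. Three shifts start from the geometry's own level. First, going from B3LYP-D3(BJ)/def2-SVP to M06-2X/6-311+G(d,p)//B3LYP-D3(BJ)/def2-SVP, in electronic energy in the gas phase, raises the barrier, counted from the reactant at its lowest located minimum, by 4.9 kcal/mol. Next, going from B3LYP-D3(BJ)/def2-SVP to M06-2X/def2-TZVP//B3LYP-D3(BJ)/def2-SVP, in electronic energy in the gas phase, raises the barrier, counted from the reactant at its lowest located minimum, by 6.3 kcal/mol. Finally, going from B3LYP-D3(BJ)/def2-SVP to PBE0-D3(BJ)/def2-TZVP//B3LYP-D3(BJ)/def2-SVP, in electronic energy in the gas phase, moves the barrier, counted from the reactant at its lowest located minimum, by 0.7 kcal/mol: the two values count as about the same.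

The step ends at the allene ester. The path has a reaction energy that comes to -43.2 kcal/mol in electronic energy between the minima at the two ends of the path at ωB97M-V/def2-TZVP//B3LYP-D3(BJ)/def2-SVP in the gas phase. The geometry's own level yields a reaction energy that comes to -44.1 kcal/mol in electronic energy between the minima at the two ends of the path at B3LYP-D3(BJ)/def2-SVP in the gas phase. The step shows a reaction energy that comes to -44.1 kcal/mol in electronic energy between the reactant and the product, each at its lowest located minimum at ωB97M-V/def2-TZVP//B3LYP-D3(BJ)/def2-SVP in the gas phase. The blind forecast of -22.0 kcal/mol for the reaction energy in electronic energy between the reactant and the product, each at its lowest located minimum at ωB97M-V/def2-TZVP//B3LYP-D3(BJ)/def2-SVP in the gas phase turned out 22.1 kcal/mol too high.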